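Let us put the two tetrazoles on the board, `C[c:6]1[n:5][n:1][n:4](-c2cccc(-c3ccco3)c2)[n:3]1` for the 2-furyl member and `C[c:6]1[n:5][n:1][n:4](-c2cccc(OC(F)(F)F)c2)[n:3]1` for the trifluoromethoxy member. In both drawings the ring is made of C6, N5, N1, N4 and N3. C6 carries a methyl group and N4 carries an aryl ring. The one change is on that aryl ring: at the position meta to the ring carbon bonded to N4 we have either a 2-furyl ring or a trifluoromethoxy group. That position is on no atom that gains or loses a bond, and it is next to none of them. The reaction we are drawing is `C[c:6]1[n:5][n:1][n:4](-c2cccc(-c3ccco3)c2)[n:3]1>>C[C:6]#[N+:3][N-:4]c1cccc(-c2ccco2)c1.[N:5]#[N:1]`: C6-N5 and N4-N1 break, N5 and N1 leave as `N#N`, and what remains is `C[C:6]#[N+:3][N-:4]c1cccc(-c2ccco2)c1`, with a negative formal charge on N4 and a positive one on N3. The trifluoromethoxy member gives `CC#[N+][N-]c1cccc(OC(F)(F)F)c1` in the same way.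

From the structures alone, the forecaster reasoned that the meta placement would leave the group only inductive and through-space routes to N4. It pictured N4 taking on anionic character at the transition state. The forecaster argued that the trifluoromethoxy group should stabilise that charge by withdrawing electrons through its bonds. The forecaster thought the 2-furyl ring would give that charge scarcely any help. It expected the meta placement to damp the effect. The forecaster concluded that the trifluoromethoxy member should have the lower barrier. It also guessed the size of the gap from the structures.

Unless something else is named, an energy here is an electronic energy at ωB97M-V/def2-TZVP on geometries from B3LYP-D3(BJ)/def2-SVP in the gas phase, and a barrier is counted from the minimum at the reactant end of the path. The blind forecast that the trifluoromethoxy member would have the lower barrier holds: the barrier in electronic energy above the minimum at the reactant end of the path at ωB97M-V/def2-TZVP//B3LYP-D3(BJ)/def2-SVP in the gas phase for the trifluoromethoxy member, 45.5 kcal/mol, is lower than that for the 2-furyl member, 46.9 kcal/mol. As for the size of the gap, the blind forecast of 1.2 kcal/mol for the gap by which the trifluoromethoxy member would lie below the other, both barriers taken in electronic energy above the minimum at the reactant end of the path at ωB97M-V/def2-TZVP//B3LYP-D3(BJ)/def2-SVP in the gas phase, came out 0.2 kcal/mol too small, which counts as a hit. In the calculation, read from one member to the other, the barrier in electronic energy above the minimum at the reactant end of the path at ωB97M-V/def2-TZVP//B3LYP-D3(BJ)/def2-SVP in the gas phase of the 2-furyl member lies 1.4 kcal/mol above that of the trifluoromethoxy member.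

Now the two transition states. By bond order is meant the Wiberg bond order in the IAO basis, at B3LYP-D3(BJ)/def2-SVP. The aryl ring stands on N4. We ask about N4-N1, then about C6-N5: how long each bond is and how far each has come. The two members are about the same in the C6-N5 distance, the N4-N1 distance, the share of its change in bond order that C6-N5 has made and the share of its change in bond order that N4-N1 has made, all at the transition state. On the place of the saddle point along the path, the transition state is late in both members.

We turn to the end of the path, where the products stand. The reaction energy in electronic energy between the minima at the two ends of the path at ωB97M-V/def2-TZVP//B3LYP-D3(BJ)/def2-SVP in the gas phase for the trifluoromethoxy member, 18.3 kcal/mol, is lower than that for the 2-furyl member, 20.5 kcal/mol.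

Two barriers remain for the board. The 2-furyl member has a barrier of 39.4 kcal/mol in electronic energy above the minimum at the reactant end of the path at B3LYP-D3(BJ)/def2-SVP in the gas phase for the 2-furyl member. The trifluoromethoxy member has a barrier of 38.1 kcal/mol in electronic energy above the minimum at the reactant end of the path at B3LYP-D3(BJ)/def2-SVP in the gas phase for the trifluoromethoxy member.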